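Look at the reactant, `C[C@@H:1]1O[C:5](O)=[CH:8][C:2]1=[O:4]`, and read off what sits where. It is a ring of five atoms. C1 is the saturated ring carbon; it carries a methyl group and is bonded to the ring oxygen. That same oxygen is bonded to C5, which also carries a hydroxyl group and is drawn with a double bond to C8. C8 is joined to C2, the ketone carbon with O4 on it, and C2 is joined back to C1.

Now the product, `C[C@@H:1]1O[C@:5]1(O)[CH:8]=[C:2]=[O:4]`. What has to happen? C1-C2 breaks and C1-C5 forms. The ring oxygen already links C1 and C5, so a ring of three atoms closes. C5-C8 drops to a single bond, C2-C8 rises to a double bond, and the chain C8, C2, O4 hangs off the small ring as a ketene arm. At the transition state the reacting atoms form a ring of four atoms.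

What would you say with only these drawings in hand? The forecaster reasoned that the small ring and the ketene should make the product costly, so the transition state should come late. It thought that carrying an alkyl carbon across in a single move would be electronically awkward, so the barrier should be very high. The forecaster argued that the hydroxyl group on C5 could steady positive charge and that the oxygen on C2 could steady negative charge. From that it expected the old bond at C1 to give way before the new one is made. With no intermediate in view, the forecaster pictured one continuous stage.

Now we walk the path, and you need two conventions. On energies, what follows is electronic energy at B3LYP-D3(BJ)/def2-SVP in the gas phase wherever nothing else is named, with each barrier counted from the minimum at the reactant end of the path. On bonds, by bond order is meant the Wiberg bond order in the IAO basis, by charge the IAO charge.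

Where do the atoms around C1 stand at the start of the stretch? In the calculation, 4% into the stretch of the path in which the bonds change, the electronic energy at B3LYP-D3(BJ)/def2-SVP in the gas phase stands at 38.1 kcal/mol above the minimum at the reactant end of the path; C1-C5 is 2.09 Å long (bond order 0.03), C1-C2 is 1.72 Å long (0.82). Keep your eye on the same two distances and go to the other end, where the small ring is there to inspect: 99% into that stretch the energy stands at 58.4 kcal/mol; C1-C5 is 1.57 Å long (bond order 0.86), C1-C2 is 2.58 Å long (0.02).

How high is the top between these points? The computed path passes over a 76.5 kcal/mol barrier in electronic energy above the minimum at the reactant end of the path at B3LYP-D3(BJ)/def2-SVP in the gas phase. A second functional on the same geometries yields a 76.7 kcal/mol barrier in electronic energy above the minimum at the reactant end of the path at ωB97M-V/def2-TZVP//B3LYP-D3(BJ)/def2-SVP in the gas phase. As for the height, the blind forecast of 50.0 kcal/mol for the barrier in electronic energy above the minimum at the reactant end of the path at B3LYP-D3(BJ)/def2-SVP in the gas phase lies 26.5 kcal/mol under the calculated value.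

Where on the stretch is that top? The transition state comes at 56% of the stretch of the path in which the bonds change. On its position, the blind forecast that the transition state would be late does not hold: judged by how far the bond changes have come, the transition state is central.

Does the path pause anywhere? The forecast that the path would run in one stage holds: the path has a single stage.

That leaves the sequence of the two bonds at C1. C1-C2 is half changed at 42% of the stretch of the path in which the bonds change, and C1-C5 is half changed at 58% of that stretch. Concerning which goes before the other, the blind forecast that C1-C2 would change before C1-C5 along the path has the numbers leaning its way: they put C1-C2 ahead, though not by enough on every measure for a firm call.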